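What the forecaster could see were the drawn structures, the two bonds that change and what was asked; what it could not see was any number of the calculation. The reaction as drawn is `[c:5]1([Cl:3])c(Sc2c(F)cc(F)cc2)cn2c(c1)nnc2C(C)C.Fc1cc[c:8]([O-:6])cc1>>c1c(cc[c:8]([O:6][c:5]2cc3nnc(n3cc2Sc2ccc(F)cc2F)C(C)C)c1)F.[Cl-:3]`. What happens here is an attack of an anion at a halogen-bearing aromatic carbon. In the drawing, O6 of the 4-fluorophenoxide takes the place of Cl3 on C5 of the substrate: C5-O6 forms and C5-Cl3 breaks, with Cl3 leaving as chloride. The substrate has a five-membered ring with three nitrogens fused to a six-membered ring, and that six-membered ring carries a difluorophenyl group through sulfur.

The forecaster reasoned that addition at C5 would push negative charge through the ring onto the triazole nitrogens, and that these nitrogens could hold it well. The forecaster thought the sulfur substituent next to C5 would add some help. The forecaster judged the phenoxide to be a softened nucleophile, with its charge spread into its own ring. The forecaster assumed that ion-dipole attraction and hydrogen contacts to ring hydrogens would hold the two partners tightly together, and that the barrier would have to be paid from that well. The forecaster expected one concerted event at the saddle point, with chloride departure begun but not far advanced. The forecaster pictured addition as the costly part, and it expected C5-O6 to be well formed at the transition state. The forecaster expected C5-Cl3 to be stretched there.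

Now to the calculation. The source of both energies and geometries is OrbMol v2, which is a neural network potential. Gas-phase electronic energy is meant, measured from the complex of the two partners. For this step the calculation finds an 18.2 kcal/mol barrier. The blind forecast of 16.0 kcal/mol for the barrier came out 2.2 kcal/mol too low. The step as a whole comes with a reaction energy of -18.8 kcal/mol from one end of the path to the other, the products staying together as one complex. Only one starting conformer and arrangement of the partners was followed.

What do the bonds look like at the transition state? Wiberg bond orders and charges stem from GFN2-xTB. The two bonds on C5 show C5-O6 with a bond order of 0.54 at the transition state and C5-Cl3 with a bond order of 0.90. In the phenoxide part, the same picture has C8-O6 with a bond order of 1.15.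

Now the lengths themselves. On the oxygen side, the two pictures give C5-O6 measuring 1.36 Å at the end of the path and C5-O6 at 1.72 Å in the transition structure. The guess of 1.85 Å for C5-O6 was 0.13 Å too long. For the chlorine, the reactant has a C5-Cl3 length of 1.74 Å at the reactant end, and the saddle point has C5-Cl3 of length 1.80 Å at the saddle point. The guess of 2.05 Å for C5-Cl3 proved 0.25 Å too long. The potential approximates ωB97M-V/def2-TZVPD. To agree with DFT on similar steps, the energy of the saddle point was lowered by three tenths of a kcal/mol.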